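`Br[C:6]#[N+:1][O-:8].COC(=O)[C:7]#[C:4]C(F)(F)F`

Straight from the drawing, the groups on the reacting atoms: bromine on C6, the trifluoromethyl group on C4 and the methyl ester group on C7, in `Br[C:6]#[N+:1][O-:8].COC(=O)[C:7]#[C:4]C(F)(F)F>>COC(=O)[c:7]1[c:6](Br)[n:1][o:8][c:4]1C(F)(F)F`. The step drawn here, read from left to right, is a 1,3-dipolar cycloaddition of a nitrile oxide to an alkyne.

Note to self: take the two molecules one at a time. `Br[C:6]#[N+:1][O-:8]` is a short chain of three heavy atoms with bromine attached at the carbon end. C6 is triple-bonded to N1, and N1 is single-bonded to O8. The formal plus charge is on N1, the formal minus charge is on O8. C6 has bromine as its only substituent, and O8 is terminal, bonded to N1 alone.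

`COC(=O)[C:7]#[C:4]C(F)(F)F` is an alkyne with a different group at each end. C7 and C4 share the triple bond. C7 is bonded to the carbonyl carbon of the ester group, whose other oxygen carries the methyl group. C4 is bonded to the carbon of the trifluoromethyl group. Neither alkyne carbon has a hydrogen on it, and neither has a second substituent.

Now the bond changes, reading left to right. Two bonds form: C6-C7 and O8-C4. Nothing breaks in the drawing. C6-N1 is a triple bond on the left and a double bond in a Kekulé drawing of the product, and the same goes for C7-C4. N1-O8 is drawn as a single bond on both sides. The pairing is worth writing down: the ester end of the alkyne bonds to the carbon end of the chain, and the trifluoromethyl end bonds to oxygen.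

New in `COC(=O)[c:7]1[c:6](Br)[n:1][o:8][c:4]1C(F)(F)F` is a five-membered ring of C7, C6, N1, O8 and C4, uncharged as drawn, with bromine on C6, the ester group on C7 and the trifluoromethyl group on C4.

In this class two molecules meet at the saddle point; level, geometries and harmonic frequencies: B3LYP-D3(BJ)/def2-SVP; ideal gases, 298.15 K, 1 atm each; barriers count from the separated molecules. The Gibbs free energy of activation is the electronic barrier plus the changes in zero-point energy and thermal enthalpy, plus the entropy term, which is minus the temperature times the change in entropy. The barrier goes from 4.3 kcal/mol in electronic energy to 18.2 kcal/mol in free energy: by +13.9 kcal/mol. The entropy term alone comes to +14.1 kcal/mol: at the saddle point two molecules move as one unit, and free motion has turned into vibration. Over 118 counted reactions of the class: a median of +13.4 kcal/mol, +11.8 kcal/mol to +15.2 kcal/mol for four in five; here it lies inside that range. Adding 13.4 kcal/mol to the electronic barrier of each of these reactions gave the one in free energy to within 1.8 kcal/mol in at least four cases in five: the margin to keep. This reaction's own sum, 17.7 kcal/mol, misses the computed 18.2 kcal/mol by 0.5 kcal/mol: inside the margin.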